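`C[Si](C)(C)[CH:5]=[C:2]=O.CC(C)=[C:7]=[O:6]`

Two bonds have to be made: C5-C7, between the silicon-bearing carbon of trimethylsilylketene and the central carbon of dimethylketene, and C2-O6, between the central carbon of trimethylsilylketene and the oxygen of dimethylketene, while C5-C2 and C7-O6 each drop to a single bond. With the reacting atoms labelled, the whole change reads `C[Si](C)(C)[CH:5]=[C:2]=O.CC(C)=[C:7]=[O:6]>>CC(C)=[C:7]1[C@H:5]([Si](C)(C)C)[C:2](=O)[O:6]1`.

Take the molecules one at a time. Trimethylsilylketene is `C[Si](C)(C)[CH:5]=[C:2]=O`. Its chain of cumulated double bonds runs from C5 through C2 to an unlabelled oxygen. C5 carries one hydrogen and the trimethylsilyl group, with the silicon attached directly to C5 and three methyl groups on the silicon. C2 carries no group beyond its two neighbours in the chain. Dimethylketene is `CC(C)=[C:7]=[O:6]`. Here C7 is the central carbon and O6 its oxygen. The third member of this chain is an unlabelled carbon with two methyl groups, and it stands right next to C7.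

The product is `CC(C)=[C:7]1[O:6][C:2](=O)[C@H:5]1[Si](C)(C)C`. Its ring holds four atoms, three carbons and one oxygen. Going round that ring, the order of the atoms is C5, C2, O6, C7. C2 keeps its unlabelled oxygen as a carbonyl group, and it is now also bonded to the ring oxygen O6. C7 stays doubly bonded to the carbon with the two methyl groups, which now stands outside the ring as an alkylidene group. C5 lies between C2 and C7 and keeps its hydrogen and its trimethylsilyl group. It now has four different groups around it and is drawn with one defined configuration. The trimethylsilyl group therefore ends up on the ring carbon flanked by the carbonyl carbon and the alkylidene carbon.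

30 reactions that we have computed ourselves make up a card of this reaction's class: each, as drawn, a [2+2] cycloaddition of two ketenes to a 4-alkylidene beta-lactone (the diketene type), each with a path that joins its two ends; all of them pair ketene or a monosubstituted ketene with a disubstituted ketene, and have 11 to 14 non-hydrogen atoms in all. Energies are electronic energies at ωB97M-V/def2-TZVP//B3LYP-D3(BJ)/def2-SVP in the gas phase; a barrier counts from the separated molecules. The card's median barrier is 16.6 kcal/mol, and eight of ten of its barriers lie between 10.9 kcal/mol and 21.1 kcal/mol. With each member left out in turn, the median of the others misses its barrier by 3.7 kcal/mol on the mean and comes within two kcal/mol for 33% of them. Left out in its turn, this reaction is given 16.6 kcal/mol. The calculation gives a barrier of 19.4 kcal/mol. Against the card's middle eight tenths this barrier lies inside the span. The estimate is 2.8 kcal/mol too low; this miss is smaller than the card's mean error, 3.7 kcal/mol. At the saddle point, for C5-C7 the card's middle eight tenths run from 1.65 Å to 2.11 Å, the card's estimate is 1.91 Å, the calculated length 1.66 Å; for C2-O6 the card's middle eight tenths run from 2.09 Å to 2.48 Å, the card's estimate is 2.35 Å, the calculated length 2.47 Å. The saddle point is early, judged by how far the bond changes have come.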